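In `COC[CH2:6][OH:9].Clc1ccc([N:4]=[CH2:8])cc1>>COC[CH:6]=[O:9].Clc1ccc([NH:4][CH3:8])cc1`, C6 carries O9 with its hydrogen H9, the hydrogen H6 and a methoxymethyl group, C8 is a methylene end doubly bonded to N4, and N4 bears a para-chlorophenyl ring. The step drawn here, read from left to right, is an uncatalysed transfer of two hydrogens from an alcohol to an imine. As drawn, H6-C6 and O9-H9 break, H6-C8 and H9-N4 form, C6-O9 rises to a double bond, and C8-N4 drops to a single bond.

The forecaster reasoned that the carbon-oxygen double bond was much stronger than the carbon-nitrogen double bond it replaced. It thought the unsubstituted imine a relatively high-energy species, so the reaction should be moderately downhill. The forecaster argued that both breaking bonds had to stretch at once in a cyclic arrangement with a hydride-like hydrogen in flight. It reasoned that the electrophilic imine carbon would help.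

How high is the saddle point? Energies are given in electronic energy at ωB97M-V/def2-TZVP//B3LYP-D3(BJ)/def2-SVP in the gas phase and a barrier is counted from the separated molecules, unless something else is named. The calculation gives a barrier of 28.8 kcal/mol above the separated molecules, in electronic energy at ωB97M-V/def2-TZVP//B3LYP-D3(BJ)/def2-SVP in the gas phase. The blind forecast of 32.0 kcal/mol for the barrier in electronic energy above the separated molecules at ωB97M-V/def2-TZVP//B3LYP-D3(BJ)/def2-SVP in the gas phase came out 3.2 kcal/mol too high.

The same saddle point carries other numbers once the vibrations enter. Including zero-point energy leaves a barrier of 26.4 kcal/mol above the separated molecules, in electronic energy with zero-point energy at ωB97M-V/def2-TZVP//B3LYP-D3(BJ)/def2-SVP in the gas phase. Enthalpy comes next, as a barrier of 25.9 kcal/mol above the separated molecules, in enthalpy at ωB97M-V/def2-TZVP//B3LYP-D3(BJ)/def2-SVP in the gas phase. Free energy with purely harmonic vibrations yields a barrier of 38.5 kcal/mol above the separated molecules, in free energy (harmonic, 1 atm) at ωB97M-V/def2-TZVP//B3LYP-D3(BJ)/def2-SVP in the gas phase. Changing the standard state yields a barrier of 36.6 kcal/mol above the separated molecules, in free energy (harmonic, 1 M) at ωB97M-V/def2-TZVP//B3LYP-D3(BJ)/def2-SVP in the gas phase. The treatment of low modes after Grimme places each vibration's entropy between that of a harmonic oscillator and that of a free rotor, closer to the rotor the softer the vibration, while zero-point energy and enthalpy stay harmonic. That treatment brings a barrier of 39.8 kcal/mol above the separated molecules, in free energy (low modes after Grimme, 1 atm) at ωB97M-V/def2-TZVP//B3LYP-D3(BJ)/def2-SVP in the gas phase. With the other standard state, it brings a barrier of 37.9 kcal/mol above the separated molecules, in free energy (low modes after Grimme, 1 M) at ωB97M-V/def2-TZVP//B3LYP-D3(BJ)/def2-SVP in the gas phase.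

The barrier also depends on the method applied to the fixed structures. Keeping the structures of the saddle point and of the minima on both sides as B3LYP-D3(BJ)/def2-SVP gave them, the barrier in electronic energy above the separated molecules in the gas phase is 17.6 kcal/mol at B3LYP-D3(BJ)/def2-SVP, 26.0 kcal/mol at B3LYP/6-31G(d), 26.4 kcal/mol at M06-2X/6-31G(d) and 28.8 kcal/mol at ωB97M-V/def2-TZVP. Two of these values can also be stated as shifts. Set against B3LYP-D3(BJ)/def2-SVP, B3LYP/6-31G(d)//B3LYP-D3(BJ)/def2-SVP raises the barrier, counted from the separated molecules, by 8.4 kcal/mol; both barriers are in electronic energy in the gas phase. Set against B3LYP-D3(BJ)/def2-SVP, M06-2X/6-31G(d)//B3LYP-D3(BJ)/def2-SVP raises the barrier, counted from the separated molecules, by 8.8 kcal/mol; both barriers are in electronic energy in the gas phase.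

Three last shifts close the survey of the barrier. For the first, the barrier, counted from the separated molecules, moves by 0.5 kcal/mol on the way from the gas phase into the SMD (solvation model based on density) continuum model of acetonitrile, at B3LYP-D3(BJ)/def2-SVP, in electronic energy: the two values count as about the same. For the second, the barrier, counted from the separated molecules, moves by 0.6 kcal/mol on the way from the gas phase into a conductor-like polarizable continuum model of toluene, at B3LYP-D3(BJ)/def2-SVP, in electronic energy: the two values count as about the same. For the third, the barrier, counted from the separated molecules, moves by 0.3 kcal/mol on the way from the gas phase into the SMD (solvation model based on density) continuum model of toluene, at B3LYP-D3(BJ)/def2-SVP, in electronic energy: the two values count as about the same.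

What remains is where the step leads. The path has a reaction energy of -10.8 kcal/mol between the minima at the two ends of the path, in electronic energy at ωB97M-V/def2-TZVP//B3LYP-D3(BJ)/def2-SVP in the gas phase. It also shows a reaction energy of -10.7 kcal/mol between the minima at the two ends of the path, in electronic energy at B3LYP-D3(BJ)/def2-SVP in the gas phase. The step has a reaction energy of -7.0 kcal/mol between the separate, relaxed molecules of the two sides, in electronic energy at ωB97M-V/def2-TZVP//B3LYP-D3(BJ)/def2-SVP in the gas phase. The blind forecast of -7.0 kcal/mol for the reaction energy in electronic energy between the separate, relaxed molecules of the two sides at ωB97M-V/def2-TZVP//B3LYP-D3(BJ)/def2-SVP in the gas phase came out exactly right, which counts as a hit.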